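`O=[S@:7]1[O:3][CH2:2][CH:9]=[CH:4][C@@H:5]1c1ccncc1`

Two bonds have to break, C5-S7 and C2-O3, and you can find both in this reaction: `O=[S@:7]1[O:3][CH2:2][CH:9]=[CH:4][C@@H:5]1c1ccncc1>>O=[S:7]=[O:3].c1cc(/[CH:5]=[CH:4]\[CH:9]=[CH2:2])ccn1`. The step drawn here, read from left to right, is a retro-hetero-Diels-Alder loss of sulfur dioxide from a sultine to a diene. What is the starting molecule? It is a ring of six atoms, running S7, O3, C2, C9, C4, C5 and back to S7, with its carbon-carbon double bond between C4 and C9. What sits at the reacting atoms? S7 carries a doubly bonded oxygen beside its ring bonds to O3 and C5, and it is a stereocentre as drawn. C5 is a stereocentre too: it bears one hydrogen and a pyridine ring, joined through the carbon opposite the ring nitrogen. C2 is a methylene carbon bound to O3, and C4 and C9 bear one hydrogen each. And what is new on the right? In sulfur dioxide, O3-S7 rises to a double bond. In the open diene, C5-C4 and C9-C2 each rise to a double bond, C4-C9 drops to a single bond, and C2 is now a terminal methylene. The C5-C4 double bond is drawn Z. One level throughout, B3LYP-D3(BJ)/def2-SVP, gas phase, geometries and harmonic frequencies included; in this class one molecule passes through the saddle point; each barrier is taken from the reactant at its lowest located minimum. The energy that vibrations keep at absolute zero, the zero-point energy, differs between starting point and saddle point: that difference is added to the electronic barrier. With zero-point energy the barrier of this step reads 20.8 kcal/mol, in electronic energy 22.5 kcal/mol: they differ by the correction, -1.7 kcal/mol. Four in five of 324 counted steps of the class show a correction from -1.9 kcal/mol to -1.5 kcal/mol, median -1.7 kcal/mol; this step's correction lies inside that range. The rule to carry over: electronic barrier less 1.7 kcal/mol gives the barrier with zero-point energy, within 0.2 kcal/mol for at least four in five counted steps. Here: 22.5 kcal/mol less 1.7 kcal/mol leaves 20.8 kcal/mol, against 20.8 kcal/mol computed: 0.0 kcal/mol apart, inside the margin. This step's numbers are for its endo transition state.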